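`C[Si](C)(C)O[C:8]#[C:7][CH2:9][O:6][CH:3]=[CH2:4]`

Start with the bonds that have to be made and broken: C4-C8 has to form and O6-C9 has to break, and you can read both off the reaction as drawn, `C[Si](C)(C)O[C:8]#[C:7][CH2:9][O:6][CH:3]=[CH2:4]>>C[Si](C)(C)O[C:8]([CH2:4][CH:3]=[O:6])=[C:7]=[CH2:9]`. As drawn, from left to right, this step is a propargyl Claisen-type [3,3]-sigmatropic rearrangement to an allene.

What is the reactant? Read it from the silicon end. A trimethylsilyl group sits on an oxygen, that oxygen sits on C8, and C8 is joined by a triple bond to C7. C7 carries the methylene carbon C9, C9 carries the ether oxygen O6, and O6 carries a vinyl group: C3, with one hydrogen, double-bonded to the methylene end C4. The reactant holds no ring; it is an open chain, and you can follow six atoms along it: C8, C7, C9, O6, C3, C4.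

Which atoms have to meet? C8 and C4, the two ends of that stretch. At the saddle point the reacting atoms form a ring of six atoms.

What else has to change? Four bonds alter their order. C3-O6 rises to a double bond. C9-C7 rises to a double bond. C4-C3 drops to a single bond. C7-C8, a triple bond in the reactant, is a double bond in the product.

And what is new in the product? An allene with C7 at its centre and a methylene end at C9, and an aldehyde at C3, linked through the methylene carbon C4 to C8, which keeps its silyloxy group.

Gas phase, electronic energies, barriers from the reactant at its lowest located minimum; the geometries come from B3LYP-D3(BJ)/def2-SVP. From B3LYP-D3(BJ)/def2-SVP to ωB97M-V/def2-TZVP this step's barrier goes from 26.8 kcal/mol to 30.5 kcal/mol: by +3.7 kcal/mol. Among the 112 steps of its class computed alike the median move is +4.7 kcal/mol; between +4.0 kcal/mol and +6.5 kcal/mol lie eight of ten: this step lies under the lower end of that span. The barrier at B3LYP-D3(BJ)/def2-SVP with the class's median added came within 1.8 kcal/mol of the barrier at ωB97M-V/def2-TZVP in eight of ten or more of these steps: allow for as much on a next step of the class. For this step too the sum came within the allowance: 31.5 kcal/mol, 1.0 kcal/mol from its barrier at ωB97M-V/def2-TZVP; the allowance is the longer of the span's two sides, so a step beyond the span's nearer end can still lie within the allowance; with nothing added the two barriers lie 3.7 kcal/mol apart; this step is itself among the 112 steps counted.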